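Look at the two molecules with me, and begin where the forecaster began. On first seeing the structures, the forecaster thought of a cycloaddition in which both new bonds would form in one step. The forecaster reasoned that the five-membered ring would have to give up its cyclic stabilisation, and it reasoned that this loss should make the climb costly. The cyano group was thought to drain electron density from the ring, so the electronic match with the other molecule should be weakened. The forecaster argued that bringing two molecules together would add an entropic cost on top. What about the two ends of the double bond? The forecaster judged that the acetyl group should make the chlorine-bearing carbon the electrophilic one. It reasoned that the ring carbon next to the cyano-bearing carbon should be the weaker nucleophile of the two ring termini. The forecaster concluded that the electronic push would not line up in one direction, so the unevenness of the two new bonds should stay moderate. The bond to the chlorine-bearing carbon was expected to be the shorter of the two, and the other was expected to be the longer. The forecaster pictured an ordinary transition state with two forming bonds, which it expected to lie midway along the path.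

Now to names, so that you can follow the atoms: partner A is `N#C[c:7]1[cH:3][cH:2]o[cH:4]1`, which bears C2, C3, C4 and C7, and partner B is `CC(=O)/[CH:1]=[CH:6]/Cl`, which bears C1 and C6. Read the drawn structures. C2-C1 forms and C4-C6 forms, and a new six-membered carbon ring closes, bridged by the oxygen. C3-C7 rises to a double bond. C2-C3 drops to a single bond, and C7-C4 drops to a single bond. C1-C6 drops to a single bond as well. At the saddle point the reacting atoms form a ring of six atoms, in the exo arrangement.

How long are the new bonds there? Take them one at a time. The optimised saddle point has C2-C1 at 2.39 Å at the transition state. The forecast of 2.40 Å for C2-C1 was 0.01 Å too long, which counts as a hit. The other contact is found as C4-C6 at 1.94 Å. On this second distance, the forecast of 2.13 Å for C4-C6 was 0.19 Å too long.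

Lengths are one view; you can also ask how much bonding is present. A word on definitions: bond orders are Wiberg bond orders in the IAO basis and charges are IAO charges, at B3LYP-D3(BJ)/def2-SVP. In the calculation, C2-C1 stands at 31% of its change in bond order at the transition state, while C4-C6 stands at 56% of its change in bond order. The ring and the alkene have answered in kind, with a C3-C7 bond order of 1.46 and a C1-C6 bond order of 1.35. Averaging over the pair, the two forming bonds have made 44% of their change in bond order on average. Where does that place the saddle point along the path? The blind forecast that the transition state would be central holds: this is a central transition state.

What does each molecule pay to reach this shape? Before any energy you need the convention: what follows is free energy (low modes after Grimme, 1 M) at ωB97M-V/def2-TZVP on geometries from B3LYP-D3(BJ)/def2-SVP in the gas phase wherever nothing else is named, with each barrier counted from the separated molecules. The bookkeeping is this: the 20.5 kcal/mol of electronic energy to distort partner A, the 16.3 kcal/mol of electronic energy to distort partner B and the electronic interaction energy of -19.6 kcal/mol between them add up to the barrier of 17.2 kcal/mol in electronic energy above the separated molecules at B3LYP-D3(BJ)/def2-SVP in the gas phase.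

How high is the climb in free energy? The calculation arrives at a 35.2 kcal/mol barrier in free energy (low modes after Grimme, 1 M) above the separated molecules at ωB97M-V/def2-TZVP//B3LYP-D3(BJ)/def2-SVP in the gas phase. Set against that figure, the blind forecast of 29.5 kcal/mol for the barrier in free energy (low modes after Grimme, 1 M) above the separated molecules at ωB97M-V/def2-TZVP//B3LYP-D3(BJ)/def2-SVP in the gas phase was 5.7 kcal/mol too low.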